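What sits on the reacting atoms can be read from the drawing: `[cH:5]1[cH:11][n:10][n:2][cH:7][n:1]1.C/[CH:6]=[CH:4]/C>>C[C@@H:6]1[C@@H:11]2[CH:5]=[N:1][C@@H:7]([N:2]=[N:10]2)[C@H:4]1C`. The six-membered ring holds three nitrogen atoms, N1, N2 and N10, and three carbon atoms, each with one hydrogen. C7 stands between N1 and N2, and C11 is bonded to N10 and C5. The alkene carries one methyl group and one hydrogen on each of C6 and C4, with the two methyl groups drawn trans. Two bonds form, C11-C6 and C7-C4. C6-C4 drops to a single bond, while N10-N2 and C5-N1 are drawn as double bonds in the product. C11 and C7 become bridgeheads, linked by three bridges of two atoms each. As drawn, from left to right, this step is a Diels-Alder reaction of an azine with an alkene or allene.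

The forecaster reasoned that the three ring nitrogens lower the diene's frontier orbitals and that the alkene would act as the donor. The forecaster judged the two methyl groups to be weak help, and it expected them to encumber both forming bonds. It reasoned that giving up the ring's delocalization would be costly. The forecaster concluded that the barrier should stand above those of strongly activated partners. For the overall balance, the forecaster reasoned that two new carbon-carbon sigma bonds would outweigh the lost pi bonds and the lost delocalization. It expected a net release of energy, smaller than a diene with no such delocalization would give.

For the energies that follow, the level is ωB97M-V/def2-TZVP//B3LYP-D3(BJ)/def2-SVP in the gas phase, the energies are given in electronic energy and a barrier is counted from the separated molecules, unless something else is named. The calculation arrives at a barrier that comes to 20.4 kcal/mol in electronic energy above the separated molecules at ωB97M-V/def2-TZVP//B3LYP-D3(BJ)/def2-SVP in the gas phase. On the height of this climb, the blind forecast of 27.0 kcal/mol for the barrier in electronic energy above the separated molecules at ωB97M-V/def2-TZVP//B3LYP-D3(BJ)/def2-SVP in the gas phase proved 6.6 kcal/mol too high.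

The separated molecules are one starting point for the count; the complex that the two partners form is a second. The same saddle point also carries a barrier that comes to 24.8 kcal/mol in electronic energy above the complex of the two partners at ωB97M-V/def2-TZVP//B3LYP-D3(BJ)/def2-SVP in the gas phase.

The structures can then be carried through other levels. Level after level on the same structures (the saddle point and the minima on both sides, from B3LYP-D3(BJ)/def2-SVP), the barrier in electronic energy above the separated molecules in the gas phase reads 16.9 kcal/mol at B3LYP-D3(BJ)/def2-SVP, 19.4 kcal/mol at ωB97X-D/def2-SVP, 22.8 kcal/mol at ωB97X-D/def2-TZVP and 20.4 kcal/mol at ωB97M-V/def2-TZVP. The level of the geometries serves as the reference for a shift. Set against B3LYP-D3(BJ)/def2-SVP, ωB97X-D/def2-SVP//B3LYP-D3(BJ)/def2-SVP raises the barrier, counted from the separated molecules, by 2.5 kcal/mol; both barriers are in electronic energy in the gas phase. In the same comparison, set against B3LYP-D3(BJ)/def2-SVP, ωB97X-D/def2-TZVP//B3LYP-D3(BJ)/def2-SVP raises the barrier, counted from the separated molecules, by 5.9 kcal/mol; both barriers are in electronic energy in the gas phase.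

The path closes on a reaction energy that comes to -14.6 kcal/mol in electronic energy between the minima at the two ends of the path at ωB97M-V/def2-TZVP//B3LYP-D3(BJ)/def2-SVP in the gas phase. The calculation shows a reaction energy that comes to -8.9 kcal/mol in electronic energy between the minima at the two ends of the path at B3LYP-D3(BJ)/def2-SVP in the gas phase. The step delivers a reaction energy that comes to -19.0 kcal/mol in electronic energy between the separate, relaxed molecules of the two sides at ωB97M-V/def2-TZVP//B3LYP-D3(BJ)/def2-SVP in the gas phase. The blind forecast of -21.0 kcal/mol for the reaction energy in electronic energy between the separate, relaxed molecules of the two sides at ωB97M-V/def2-TZVP//B3LYP-D3(BJ)/def2-SVP in the gas phase proved 2.0 kcal/mol too low, which counts as a hit.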